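I start with what the forecaster could see. It had the drawn structures, the list of bonds that change, the method and the medium. It had no energy, no distance, no bond order from any calculation. I put myself in the same seat for a moment.

The reactant is `CC(=O)[C@@H](C)C#N`, with labels `C[C:4](=O)[C@H:2](C#N)[CH3:6]`. C2 carries three things: the cyano group, the acetyl carbon C4 and the methyl carbon C6. H6 sits on C6. The products are `[CH2:6]=[CH:2]C#N` and `C[CH:4]=O`. I read off the changes. C6-H6 breaks. C2-C4 breaks. C4-H6 forms. C6-C2 rises to a double bond. The reacting atoms are H6, C6, C2 and C4, and they close a ring of four atoms. The carbonyl oxygen is outside that ring.

Now the forecaster's reasoning, kept short. The forecaster reasoned that a hydrogen shift across a breaking carbon-carbon bond in so small a ring should cost very much energy. It thought the cyano group would help somewhat by conjugating with the developing double bond. It thought the acetyl carbon could accept the hydrogen readily. The forecaster judged that the step trades two strong single bonds for a pi bond and an aldehyde carbon-hydrogen bond, so that it should run uphill. From that it expected a late transition state. The link from C2 to the acetyl carbon should then be strongly stretched. The hydrogen was expected to be roughly shared but biased toward the product side.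

I commit to geometry next. I take the carbon-carbon bond that has to go. The optimised reactant shows a C2-C4 distance of 1.55 Å at the reactant end of the path. At the saddle point I find a C2-C4 distance of 2.15 Å at the transition state. The forecast of 2.15 Å for C2-C4 is exactly the calculated value and counts as a hit.

Next the hydrogen. It begins with a C6-H6 distance of 1.10 Å at the reactant end of the path. The saddle point has a C6-H6 distance of 1.35 Å at the transition state. On this bond to hydrogen: the forecast of 1.45 Å for C6-H6 is 0.10 Å longer than the calculated value and counts as a hit. I check the other side of H6 as well, where the structure has a C4-H6 distance of 1.37 Å. What moves in the imaginary mode? The saddle point carries a single imaginary frequency of 1281i cm-1. Within that mode, C6-H6 makes up 50% of the stretching of the three forming and breaking bonds in the imaginary mode, and C4-H6 makes up 46% of the stretching of the three forming and breaking bonds in the imaginary mode. For the carbon-carbon bond, C2-C4 makes up 4% of the stretching of the three forming and breaking bonds in the imaginary mode.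

Now the height. A word on conventions before any energy: energies are given in electronic energy at ωB97M-V/def2-TZVP//B3LYP-D3(BJ)/def2-SVP in the gas phase, unless something else is named, and a barrier is counted from the minimum at the reactant end of the path. The climb from `CC(=O)[C@@H](C)C#N` comes out as an 82.1 kcal/mol barrier in electronic energy above the minimum at the reactant end of the path at ωB97M-V/def2-TZVP//B3LYP-D3(BJ)/def2-SVP in the gas phase. As for that height, the blind forecast of 73.0 kcal/mol for the barrier in electronic energy above the minimum at the reactant end of the path at ωB97M-V/def2-TZVP//B3LYP-D3(BJ)/def2-SVP in the gas phase lies 9.1 kcal/mol under the calculated value. For the whole step the calculation finds a 24.2 kcal/mol reaction energy in electronic energy between the minima at the two ends of the path at ωB97M-V/def2-TZVP//B3LYP-D3(BJ)/def2-SVP in the gas phase.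

One question is left. Where on the path does the saddle point stand? I need bond orders for that. Here by bond order is meant the Wiberg bond order in the IAO basis, by charge the IAO charge, at B3LYP-D3(BJ)/def2-SVP. I go through the bonds one by one. C4-H6 has covered 45% of the way to its product bond order at the transition state. C6-H6 has covered 54% of the way to its product bond order. C2-C4 has covered 62% of the way to its product bond order. Over the set, the three forming and breaking bonds have made 54% of their change in bond order on average. The bond between C6 and C2 shows a C6-C2 bond order of 1.18. I also note that along the path the bonds change in one stage. Concerning the place of the saddle point, the blind forecast that the transition state would be late does not hold: the transition state is central.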